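Let's read this one off the drawing together, and you keep the labels in view. Here is the reaction: `C[Si](C)(C)C[C:4]([C-:3](C#N)[N+:1](C)=[CH2:9])=[O:8]>>C[Si](C)(C)C[C:4]1=[C:3](C#N)[N:1](C)[CH2:9][O:8]1`. On the left, N1 carries a formal plus charge and C3 a formal minus charge, and these two atoms are bonded to each other. N1 also holds a methyl group and a double bond to C9, a methylene end. C3 holds a cyano group and the carbonyl carbon C4. C4 in turn holds O8 as its carbonyl oxygen, along with a methylene group that carries a trimethylsilyl group. As drawn, from left to right, this step is a ring closure of an acyl azomethine ylide to a 4-oxazoline.

Now compare the two sides. The molecule on the right holds a five-membered ring and has no formal charges. Walk round that ring and you pass O8, C4, C3, N1 and C9. The drawing tells you what has to change. C9-O8 forms, and it is the one new bond. No bond breaks as drawn. C3-C4 rises to a double bond. N1-C9 drops to a single bond, and so does C4-O8. The cyano group stays on C3, the methyl group stays on N1, and the silicon-bearing chain stays on C4.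

What you cannot read off the drawing is how the energy runs along the path, so let's follow it. For the energies, the level is B3LYP-D3(BJ)/def2-SVP in the gas phase and the energies are given in electronic energy, unless something else is named; a barrier is counted from the minimum at the reactant end of the path. For the bonds, the charges are IAO charges and the bond orders are of Wiberg's kind, in the IAO basis. Along the path the bonds change in one stage.

Keep your eye on C9 and O8: at 3% of the stretch of the path in which the bonds change the electronic energy at B3LYP-D3(BJ)/def2-SVP in the gas phase is 6.5 kcal/mol above the minimum at the reactant end of the path, with C9-O8 at 2.45 Å (bond order 0.14).

Where does the transition state lie? The transition state lies at 51% of the stretch of the path in which the bonds change. How far apart are C9 and O8 at that point? At 51% of the stretch of the path in which the bonds change the electronic energy at B3LYP-D3(BJ)/def2-SVP in the gas phase is 9.1 kcal/mol above the minimum at the reactant end of the path, with C9-O8 at 2.03 Å (bond order 0.37). Is this transition state early or late? Judged by how far the bond changes have come, the transition state is early.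

How high is the barrier? The calculation gives a barrier of 9.1 kcal/mol in electronic energy above the minimum at the reactant end of the path at B3LYP-D3(BJ)/def2-SVP in the gas phase. Beside it stands a barrier of 7.3 kcal/mol in electronic energy above the minimum at the reactant end of the path at ωB97M-V/def2-TZVP//B3LYP-D3(BJ)/def2-SVP in the gas phase.

Where on the stretch is the new bond half made? C9-O8 is half changed at 63% of the stretch of the path in which the bonds change.

Look at C9 and O8 again: at 100% of the stretch of the path in which the bonds change the electronic energy at B3LYP-D3(BJ)/def2-SVP in the gas phase is 0.8 kcal/mol below the minimum at the reactant end of the path, with C9-O8 at 1.51 Å (bond order 0.85). For the whole step, the calculation finds a -2.4 kcal/mol reaction energy in electronic energy between the minima at the two ends of the path at B3LYP-D3(BJ)/def2-SVP in the gas phase.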